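`CC(=O)/[CH:1]=[N+:5](/C)[O-:7].c1coc([C:9]#[CH:6])n1>>CC(=O)[C@H:1]1[N:5](C)[O:7][CH:6]=[C:9]1c1ncco1`

`CC(=O)/[CH:1]=[N+:5](/C)[O-:7].c1cc([C:9]#[CH:6])ccn1>>CC(=O)[C@@H:1]1[N:5](C)[O:7][CH:6]=[C:9]1c1ccncc1`

Taken from left to right as drawn, each of the two reactions is a 1,3-dipolar cycloaddition of a nitrone to an alkyne.

One group separates the two reactions: the substituent on C9, which is an oxazol-2-yl ring in the oxazol-2-yl member and a 4-pyridyl ring in the 4-pyridyl member. In both members the left-hand side holds the same nitrone, with an acetyl group on C1, a double bond C1-N5, a methyl group on N5, a positive formal charge on N5 and a negative one on O7; beside it stands a terminal alkyne with the triple bond C9-C6. The right-hand side of each member is one molecule, in which C1, N5, O7, C6 and C9 make up a ring of five atoms. Two bonds form, C1-C9 and O7-C6. C1-N5 drops to a single bond, C9-C6 is drawn as a double bond on the right-hand side, and the formal charges on N5 and O7 are gone. The changed group stands directly on C9, an atom whose bonds change: on the left-hand side C9 is the alkyne carbon that carries no hydrogen, and on the right-hand side it is the ring carbon bonded to C1 and double-bonded to C6. In the oxazol-2-yl member the attaching carbon of the group lies between the ring oxygen and the ring nitrogen; in the 4-pyridyl member it lies opposite the ring nitrogen.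

What is compared throughout is the electronic reaction energy in the gas phase; right-hand side less left-hand side, taken between the separate, relaxed molecules of the two sides: that is either member's reaction energy; reaction energies are ranked with their signs, the more negative being the lower, and not ranked at 1.0 kcal/mol or less apart; the four numbers rest on the structures optimised at B3LYP-D3(BJ)/def2-SVP.

For the reaction energy at B3LYP/def2-SVP the calculation returns -45.5 kcal/mol for the oxazol-2-yl member and -40.7 kcal/mol for the 4-pyridyl member; the oxazol-2-yl member's reaction energy is the lower of the two, by 4.8 kcal/mol.

Taken at B3LYP-D3(BJ)/def2-SVP, the reaction energy is -53.1 kcal/mol in the oxazol-2-yl member's case and -49.3 kcal/mol in the 4-pyridyl member's; the two differ by 3.8 kcal/mol, with the oxazol-2-yl member the lower.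

Run the 4-pyridyl member's reaction forwards and the oxazol-2-yl member's backwards, on paper: the energy of that exchange is the 4-pyridyl member's reaction energy less the oxazol-2-yl member's.

The step from B3LYP/def2-SVP to B3LYP-D3(BJ)/def2-SVP changes the reaction energy of the oxazol-2-yl member by -7.6 kcal/mol and that of the 4-pyridyl member by -8.6 kcal/mol; the difference reads +4.8 kcal/mol at B3LYP/def2-SVP and +3.8 kcal/mol at B3LYP-D3(BJ)/def2-SVP and so changes by 1.0 kcal/mol.

In this class, where 482 pairs of 461 reactions are counted, a pair's difference changes by a median of 0.6 kcal/mol, against 6.6 kcal/mol for a reaction energy alone, both as sizes; in eight pairs out of ten the change is 1.2 kcal/mol or less; ranking is possible at B3LYP/def2-SVP for 345 pairs: at B3LYP-D3(BJ)/def2-SVP the ranking comes out the same in 291, opposite in 1, too close to call in 53; this pair is one of the pairs counted for the class.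

For a pair of the class that was not counted, no correction is applied: the difference at B3LYP/def2-SVP is taken over at B3LYP-D3(BJ)/def2-SVP, and eight times out of ten that misses by 1.2 kcal/mol or less; the lower member stays the lower in 291 of 345 pairs that can be ranked; single reaction energies are shifted at least twice as much, 6.6 kcal/mol against 0.6 kcal/mol in the median; whether either level is right in itself, these counts do not say.

The rule, applied to this pair, misses by 1.0 kcal/mol, within the 1.2 kcal/mol allowed; at B3LYP/def2-SVP as at B3LYP-D3(BJ)/def2-SVP, the lower reaction energy belongs to the oxazol-2-yl member.

How often such an estimate holds was counted on some computed cases of the class; for further cases it may hold less often.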